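Question: how high is the barrier of this step, and what does its value depend on?

The structures in `CC[N:3]=[N+:5]=[N-:1].C[C:2](C1CCC1)=[CH2:4]>>CC[N:3]1[N:5]=[N:1][CH2:4][C@@:2]1(C)C1CCC1` show the groups at the reacting atoms: C2 carries a methyl group and a cyclobutyl ring and is double-bonded to the methylene end C4, while N3 carries the ethyl group and is joined through N5 to the terminal nitrogen N1. N3-C2 forms and N1-C4 forms, and a five-membered ring closes. C2-C4 drops to a single bond, and so does N3-N5.

The step drawn here, read from left to right, is a 1,3-dipolar cycloaddition of an azide to an alkene.

The forecaster reasoned that neither partner would be activated for this addition. It expected N3 to meet resistance at C2 with its two carbon groups, and it expected a slow step. The forecaster reasoned that the two new sigma bonds would pay for the lost pi bonds, so the step should run downhill. It thought the azide's lost stabilisation and the new quaternary centre would keep that gain in check.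

Now the height of the barrier. Unless the sentence names something else, read every energy as electronic energy at ωB97M-V/def2-TZVP on geometries from B3LYP-D3(BJ)/def2-SVP in the gas phase and every barrier as measured from the separated molecules. On that footing the calculation gives a barrier of 20.6 kcal/mol at ωB97M-V/def2-TZVP//B3LYP-D3(BJ)/def2-SVP in the gas phase, in electronic energy, above the separated molecules. The blind forecast of 27.0 kcal/mol for the barrier in electronic energy above the separated molecules at ωB97M-V/def2-TZVP//B3LYP-D3(BJ)/def2-SVP in the gas phase was 6.4 kcal/mol too high.

The next question is which kind of energy is quoted. Zero-point energy is the vibrational energy that a molecule keeps even at absolute zero. With it included, the step has a barrier of 21.3 kcal/mol at ωB97M-V/def2-TZVP//B3LYP-D3(BJ)/def2-SVP in the gas phase, in electronic energy with zero-point energy, above the separated molecules. Enthalpy gives a barrier of 20.9 kcal/mol at ωB97M-V/def2-TZVP//B3LYP-D3(BJ)/def2-SVP in the gas phase, in enthalpy, above the separated molecules. Free energy comes next, with a barrier of 33.6 kcal/mol at ωB97M-V/def2-TZVP//B3LYP-D3(BJ)/def2-SVP in the gas phase, in free energy (harmonic, 1 atm), above the separated molecules. Grimme's treatment of the low modes gives a barrier of 34.6 kcal/mol at ωB97M-V/def2-TZVP//B3LYP-D3(BJ)/def2-SVP in the gas phase, in free energy (low modes after Grimme, 1 atm), above the separated molecules. On the molar standard state the two free energies give a barrier of 31.7 kcal/mol at ωB97M-V/def2-TZVP//B3LYP-D3(BJ)/def2-SVP in the gas phase, in free energy (harmonic, 1 M), above the separated molecules and a barrier of 32.7 kcal/mol at ωB97M-V/def2-TZVP//B3LYP-D3(BJ)/def2-SVP in the gas phase, in free energy (low modes after Grimme, 1 M), above the separated molecules.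

The starting point of the count is a separate question. Every barrier so far stands above the separated molecules. The two partners can form a complex, and that minimum is a zero of its own. From there the climb in electronic energy comes out as a barrier of 24.2 kcal/mol at ωB97M-V/def2-TZVP//B3LYP-D3(BJ)/def2-SVP in the gas phase, in electronic energy, above the complex of the two partners. The same complex in free energy gives a barrier of 26.0 kcal/mol at ωB97M-V/def2-TZVP//B3LYP-D3(BJ)/def2-SVP in the gas phase, in free energy (low modes after Grimme, 1 atm), above the complex of the two partners.

Last comes where the step leads. The path ends with a reaction energy of -26.4 kcal/mol at ωB97M-V/def2-TZVP//B3LYP-D3(BJ)/def2-SVP in the gas phase, in electronic energy, between the minima at the two ends of the path. A second level has a reaction energy of -22.8 kcal/mol at B3LYP-D3(BJ)/def2-SVP in the gas phase, in electronic energy, between the minima at the two ends of the path. The two sides have a reaction energy of -29.9 kcal/mol at ωB97M-V/def2-TZVP//B3LYP-D3(BJ)/def2-SVP in the gas phase, in electronic energy, between the separate, relaxed molecules of the two sides. The blind forecast of -20.0 kcal/mol for the reaction energy in electronic energy between the separate, relaxed molecules of the two sides at ωB97M-V/def2-TZVP//B3LYP-D3(BJ)/def2-SVP in the gas phase was 9.9 kcal/mol too high.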